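In `CO[C:5]1=[C:9](C)[C@@H:8]2[C:7](C)=[CH:6][C@H:10]1[C:1](=O)[O:4]2>>CO[c:5]1[cH:10][cH:6][c:7](C)[cH:8][c:9]1C.O=[C:1]=[O:4]` two bonds have to break, C10-C1 and C8-O4. As drawn, from left to right, this step is a retro-Diels-Alder loss of carbon dioxide from the bicyclic adduct of a 2-pyrone and an alkyne. In the bicyclic reactant, C8 and C10 are joined by three bridges of two atoms each: C9 and C5, C7 and C6, and O4 and C1. The C5-C9 bridge is drawn as a double bond, with a methoxy group on C5 and a methyl group on C9. The C6-C7 bridge is also drawn double, with a methyl group on C7 and a hydrogen on C6. The third bridge is an ester link: C1 carries a carbonyl oxygen and is bonded through O4 to C8. C8 and C10 each carry one hydrogen. C10 is bonded to the methoxy-bearing C5, and C8 is bonded to the methyl-bearing carbons C7 and C9. The product side holds two molecules and no bond between atoms that were unbonded in the reactant. One molecule is carbon dioxide, made of C1, O4 and the carbonyl oxygen, in which O4-C1 rises to a double bond. The other is a benzene ring of C5, C9, C8, C7, C6 and C10, with the methoxy group on C5 and methyl groups on C9 and C7, ortho and para to C5 respectively. Its C10-C6, C10-C5, C7-C8 and C8-C9 bonds, drawn single in the reactant, gain double-bond character; C6-C7 and C5-C9, drawn double in the reactant, are now bonds of that ring. The energies are electronic, in the gas phase; a reaction energy is the difference between the separate, relaxed molecules of the two sides; the geometries come from B3LYP-D3(BJ)/def2-SVP and stay the same at both levels. For this step the calculation gives a reaction energy of -52.6 kcal/mol at B3LYP/def2-SVP and of -46.9 kcal/mol at B3LYP-D3(BJ)/def2-SVP, a shift of +5.7 kcal/mol. Among the 367 steps counted for this class, the median shift is +5.7 kcal/mol, with eight of ten between +5.4 kcal/mol and +6.4 kcal/mol; this step, one of those counted, lies inside that span. With a further step of this class in hand, its reaction energy at B3LYP/def2-SVP plus 5.7 kcal/mol stands for the one at B3LYP-D3(BJ)/def2-SVP, usually to within 0.7 kcal/mol (how far that span reaches from its median); the margin tells how well the one level can stand in for the other in this class, not how accurate either is. On this step -52.6 kcal/mol plus 5.7 kcal/mol gives -46.9 kcal/mol, which is the value computed at B3LYP-D3(BJ)/def2-SVP to the tenth.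

How often such an estimate holds was counted on some computed cases of the class; for further cases it may hold less often.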